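`O=[C:4]1[C@@H:6]2C[C@@H](Oc3ccccc3)[C@@H:3]([CH:7]=[CH:5]2)[O:8]1`

Two bonds have to break, C6-C4 and C3-O8, and none has to be made between atoms that were apart. Trust nothing until the atoms are counted. The step as drawn: `O=[C:4]1[C@@H:6]2C[C@@H](Oc3ccccc3)[C@@H:3]([CH:7]=[CH:5]2)[O:8]1>>O=[C:4]=[O:8].c1ccc(O[C@@H]2C[CH:6]=[CH:5][CH:7]=[CH:3]2)cc1`. The step drawn here, read from left to right, is a retro-Diels-Alder loss of carbon dioxide from the bicyclic adduct of a 2-pyrone and an alkene.

Check the left side atom by atom. C4 carries the carbonyl oxygen and is bonded to C6 and to O8. O8 is bonded to C3. C3 and C6 are the two bridgehead carbons. Between them run three links: C4 with O8, then C7 and C5 joined by their double bond, then a methylene next to the carbon that bears the phenoxy group. That carbon is bonded to C3. Now check the right side. C4 and O8 have left as carbon dioxide, and O8-C4 rises to a double bond. The remaining ring holds six carbons: C6-C5 and C7-C3 each rise to a double bond, and C5-C7 drops to a single bond. The phenoxy group stays on its carbon. The drawing names the changes; when they happen and at what cost stays open.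

Barriers are counted from the minimum at the reactant end of the path; unless something else is named they are given in electronic energy, in the gas phase, at B3LYP-D3(BJ)/def2-SVP. By bond order is meant the Wiberg bond order in the IAO basis.

What do C6-C4 and C3-O8 measure near the start of the stretch? At 3% of the stretch of the path in which the bonds change the electronic energy at B3LYP-D3(BJ)/def2-SVP in the gas phase is 9.4 kcal/mol above the minimum at the reactant end of the path, with C6-C4 at 1.53 Å (bond order 0.92), C3-O8 at 1.64 Å (0.81).

Where, then, does the transition state lie? The transition state comes at 51% of the stretch of the path in which the bonds change. Its height comes out as a barrier of 32.4 kcal/mol in electronic energy above the minimum at the reactant end of the path at B3LYP-D3(BJ)/def2-SVP in the gas phase. A sceptic asks for a second opinion on the same geometry, and that gives a barrier of 39.5 kcal/mol in electronic energy above the minimum at the reactant end of the path at ωB97M-V/def2-TZVP//B3LYP-D3(BJ)/def2-SVP in the gas phase.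

Do C6-C4 and C3-O8 go at one moment, or one after the other? Along the path C3-O8 changes before C6-C4. At what point of the stretch does each of them reach the middle of its change? C3-O8 is half changed at 38% of the stretch of the path in which the bonds change, and C6-C4 is half changed at 59% of that stretch. Which bond has come further at the transition state? C3-O8 is further along than C6-C4 at the transition state. And how far have the bond changes come there? Judged by how far the bond changes have come at the transition state, 53% on average (under 40% early, over 60% late), the transition state is central; the per cent of the stretch says where it lies on the way, which is another measure. Along the path the bonds change in one stage.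

What is left of C6-C4 and C3-O8 at the close of the stretch? At 99% of the stretch of the path in which the bonds change the electronic energy at B3LYP-D3(BJ)/def2-SVP in the gas phase is 10.7 kcal/mol above the minimum at the reactant end of the path, with C6-C4 at 2.39 Å (bond order 0.08), C3-O8 at 2.49 Å (0.02). At 99% of that stretch the path is not yet at its end: the energy there lies 19.2 kcal/mol above the minimum at the product end of the path. For the whole step the calculation gives a reaction energy of -8.5 kcal/mol in electronic energy between the minima at the two ends of the path at B3LYP-D3(BJ)/def2-SVP in the gas phase.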